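Notes for later use, one step. Substituents at the reacting atoms: on the alkene `C[C:8](C)=[CH:1]C=O`, C8 bears two methyl groups and no hydrogen, while C1 bears one hydrogen and an aldehyde group, whose carbonyl carbon is bonded directly to C1. The other partner, `[CH:6]#[N+:5][S-:2]`, is a three-atom chain: C6 at one end bears a single hydrogen, N5 in the middle carries a formal plus charge, and S2 at the other end carries a formal minus charge and bears nothing else. So the two alkene carbons differ as drawn: C8 has two methyl groups, C1 has the aldehyde group and a hydrogen.

The whole reaction as drawn, with labels on the reacting atoms: `[CH:6]#[N+:5][S-:2].C[C:8](C)=[CH:1]C=O>>C[C:8]1(C)[S:2][N:5]=[CH:6][C@H:1]1C=O`.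

As drawn, from left to right, this step is a 1,3-dipolar cycloaddition of a nitrile sulfide to an alkene.

Now the atoms, one at a time. The chain C6, N5, S2 supplies three ring atoms and the alkene pair C1 and C8 supplies two. Two bonds form: C6-C1 and S2-C8. So the hydrogen-bearing end of the chain goes to the alkene carbon with the aldehyde group, and the sulfur end goes to the carbon with the two methyl groups. No bond breaks outright. C6-N5, a triple bond as drawn, drops to a double bond. C1-C8, a double bond as drawn, drops to a single bond. The sulfur-nitrogen bond stays single as drawn.

The product is `C[C:8]1(C)[S:2][N:5]=[CH:6][C@H:1]1C=O`, a five-membered ring of one sulfur, one nitrogen and three carbons. Going round it: C8, S2, N5, C6, C1, and back to C8. The formal charges of the chain are gone in this neutral drawing. C8 now holds its two methyl groups, S2 and C1, with no hydrogen on it. C1 holds its hydrogen, the aldehyde group, C6 and C8, and it is drawn with a defined configuration. C6 keeps its hydrogen and stands in a double bond to N5. The aldehyde group itself is unchanged as drawn and sits outside the ring, on C1.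

Energies are electronic, at B3LYP-D3(BJ)/def2-SVP in the gas phase, counted from the complex of the two partners; how far a bond has come means the share made of its change in Wiberg bond order between the path's two ends. 13.7 kcal/mol is the barrier, -29.0 kcal/mol the reaction energy. The saddle point has C6-C1 at 2.21 Å (bond order 0.28) and S2-C8 at 2.76 Å (bond order 0.27). On the mean the two forming bonds have come 28% of their way at the saddle point; the 410 steps of its class computed alike show a median of 27%, eight of ten between 22% and 32%: this step lies inside that span. Up to a reaction energy of -33.6 kcal/mol, their median, these steps make up the more downhill half, with saddle points at a median of 26%; the other half at 29%: in this class the bonds have come less far at the saddle points of the more downhill steps; this step is of the less downhill half. Beside two other classes computed alike, from the most downhill on, each with its median reaction energy and the median of how far the bonds have come at its saddle points: this step's class, 410 steps: -33.6 kcal/mol, 27%; a Claisen-type [3,3]-sigmatropic rearrangement of an allyl vinyl or allyl aryl ether, sulfide or amine, 2,117 steps: -16.3 kcal/mol, 44%; a 1,5-shift of an acyl group between the two oxygens of an enol ester of a 1,3-dicarbonyl compound, 73 steps: +0.3 kcal/mol, 50%. On a next step of this step's class allow for 5 points to either side of the class's median: eight of ten or more of its steps lie within that; less far the more downhill that next step is. B3LYP-D3(BJ)/def2-SVP puts this step's reaction energy too high: on the same geometries ωB97M-V/def2-TZVP gives -38.9 kcal/mol. At ωB97M-V/def2-TZVP the median reaction energy for this step's class would be about -44 kcal/mol in place of -33.6 kcal/mol.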